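Let us put the step on the board: `c1c(ccc(c1)F)CNC(=O)c1c(=O)[c:7]([O-:5])c([nH]c1)C(N)=O.[CH3:6][Br:3]>>Fc1ccc(cc1)CNC(c1c([c:7]([O:5][CH3:6])c([nH]c1)C(N)=O)=O)=O.[Br-:3]`. The substrate holds a six-membered ring with one nitrogen in it, and that nitrogen bears a hydrogen. O5 carries the formal negative charge and sits on the ring carbon C7. One ring neighbour of C7 is the ring carbonyl carbon; the other bears a primary carboxamide group. Next to the ring carbonyl stands a second amide, with a fluorobenzyl group on its nitrogen. The other partner is plain: C6 carries three hydrogens and Br3, and nothing else.

What happens here is an SN2 attack on an alkyl halide by an aryloxide.

Two bonds are drawn as changing: O5-C6 forms and C6-Br3 breaks. Both meet at C6, so that is the atom to watch. What angle do O5, C6 and Br3 make there? The transition state has an angle O5-C6-Br3 of 175° in the transition structure.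

Now the two lengths, each beside its own reference. For the bond that breaks, we have C6-Br3 at 1.96 Å at the path's reactant end and C6-Br3 at 2.53 Å in the transition structure. For the bond that forms, we have O5-C6 of length 1.88 Å at the saddle and O5-C6 at 1.44 Å at the product end.

Lengths of two different kinds of bond are hard to compare by eye, so we want another measure. Before we go on, Wiberg bond orders and charges were computed with GFN2-xTB. How much bond is there on each side of C6? The saddle point carries a bond order of 0.44 for O5-C6 in the transition structure and a bond order of 0.44 for C6-Br3. And what of the bond that ties O5 to the ring? Here C7-O5 has a bond order of 1.28 for C7-O5.

Which partner gives electrons, and which receives them? The substrate has given up charge at the transition state, and the bromomethane has taken up charge at the saddle point.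

That leaves the height of the step. The energies and structures stem from a neural network potential, OrbMol v2. For the energy, energies are gas-phase free energy (1 atm, 298 K, Grimme's treatment of low modes), measured from the complex of the two partners, if nothing else is said. How high is the climb to this saddle point? The calculation gives a barrier of 21.0 kcal/mol. The path began from one starting conformer. The potential imitates ωB97M-V in def2-TZVPD.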